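In `CC(C)(C(F)(F)F)[C:7]#[CH:1].C[B:5](C)[Cl:3]>>CC(C)(C(F)(F)F)/[C:7](=[CH:1]/[Cl:3])[B:5](C)C`, does Cl3 reach C1 in the same event in which B5 reaches C7, and what does that event cost?

As drawn, from left to right, this step is a haloboration of an alkyne, boron and the halogen adding to one side over four centres.

Partner A is `[CH:1]#[C:7]C(C)(C)C(F)(F)F`, which bears C1 and C7, and partner B is `C[B:5](C)[Cl:3]`, which bears Cl3 and B5. In the drawing, C7 and C1 are the two alkyne carbons. C1 carries a hydrogen, and C7 carries a carbon with two methyl groups and a trifluoromethyl group. B5 carries two methyl groups and Cl3. Two bonds have to form, C7-B5 and C1-Cl3, and one has to break, B5-Cl3. C7-C1 is a triple bond in partner A and a double bond in the product.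

Three questions are open. Does one event carry all these changes? Which new bond has come further at the transition state? Does the loss of B5-Cl3 keep pace with the making of C1-Cl3?

On the first, the path runs in one stage, and its transition state has a single imaginary frequency of 243i cm-1. The optimised structure there has lengths of 1.79 Å for C7-B5 and 2.46 Å for C1-Cl3 and 1.99 Å for B5-Cl3 at the transition state. The path starts from B5-Cl3 at 1.79 Å at the reactant end of the path and ends with C7-B5 at 1.59 Å at the product end of the path and C1-Cl3 at 1.76 Å.

To follow each bond along the path, a scale is needed: charges are IAO charges and bond orders are Wiberg bond orders in the IAO basis, at B3LYP-D3(BJ)/def2-SVP. C7-B5 has made 57% of its change in bond order at the transition state, and C1-Cl3 has made 20% of its change in bond order. At the transition state, C7-B5 is further along than C1-Cl3. B5-Cl3 has made 38% of its change in bond order at the transition state. The carbon-carbon link of the alkyne has a C7-C1 bond order of 2.25. On the third question, along the path B5-Cl3 and C1-Cl3 change together. As for the place of the saddle point on the path, this is an early transition state.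

What happens to the charge on the atoms of the forming bond? The path starts with -0.21 e on C1 at the reactant end of the path and -0.11 e on Cl3. The transition state has 0.00 e on C1 at the transition state and -0.23 e on Cl3.

That leaves the cost. Unless something else is named, an energy here is an electronic energy at B3LYP-D3(BJ)/def2-TZVP on geometries from B3LYP-D3(BJ)/def2-SVP in the gas phase and a barrier is counted from the separated molecules. The climb to the transition state comes out as a barrier of 20.7 kcal/mol above the separated molecules, in electronic energy at B3LYP-D3(BJ)/def2-TZVP//B3LYP-D3(BJ)/def2-SVP in the gas phase.

What does it take to bend each partner into shape? The electronic distortion energy of partner B at B3LYP-D3(BJ)/def2-SVP in the gas phase, 25.8 kcal/mol, is larger than that of partner A, 15.3 kcal/mol. The 15.3 kcal/mol of electronic energy to distort partner A, the 25.8 kcal/mol of electronic energy to distort partner B and the electronic interaction energy of -24.2 kcal/mol between them add up to the barrier of 16.9 kcal/mol in electronic energy above the separated molecules at B3LYP-D3(BJ)/def2-SVP in the gas phase.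

Where does the step end? The calculation places the product side at a reaction energy of -9.9 kcal/mol between the separate, relaxed molecules of the two sides, in electronic energy at B3LYP-D3(BJ)/def2-TZVP//B3LYP-D3(BJ)/def2-SVP in the gas phase.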